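Notes to self on the shift in `C/C=[C:7](O)\[C:9](=[CH:6]\N)[NH2:3]>>C/C=[C:7](/O)[CH:6](N)[C-:9]=[NH2+:3]`.

The ring that matters has three atoms: C7, C9 and C6. In the reactant `C/C=[C:7](O)\[C:9](=[CH:6]\N)[NH2:3]`, C7 is the carbon that carries the hydroxyl group and the propenyl double bond, and it is attached to C9. C9 holds the amino nitrogen N3 and is drawn with a double bond to C6, the carbon with one hydrogen and the other amino group. In the product `C/C=[C:7](/O)[CH:6](N)[C-:9]=[NH2+:3]`, C7 sits on C6, and C9 is left at the end of the chain with a formal negative charge, drawn with a double bond to a positively charged N3. So the whole hydroxy-alkenyl group walks from one carbon to its neighbour.

Bond bookkeeping from the drawings. C7-C6 forms. C7-C9 breaks. C9-C6 drops to a single bond. C9-N3 rises to a double bond. The three-membered ring is closed by these three carbons only at the saddle region, where C7 is held by both neighbours.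

Questions I want answered while going along the path. How high is the climb? Where on the path is the top? How does C7 stand between C6 and C9 at the top? Does the path run through in one go or does it pause somewhere? And what does the molecule look like at the product end of the bond changes?

Conventions, so I do not mix things up when I reread this: what follows is electronic energy at B3LYP-D3(BJ)/def2-SVP in the gas phase wherever nothing else is named, with each barrier counted from the minimum at the reactant end of the path. Also, bond orders are Wiberg bond orders in the IAO basis.

On the overall form of the profile, the path has a single stage.

Now the walk. The thing to watch is the pair of distances from C7, one to each of its partners in the ring. At the midpoint of the stretch the calculation gives this situation: 50% into the stretch of the path in which the bonds change, the electronic energy at B3LYP-D3(BJ)/def2-SVP in the gas phase stands at 52.2 kcal/mol above the minimum at the reactant end of the path; C7-C6 is 1.85 Å long (bond order 0.38), C7-C9 is 1.59 Å long (0.81).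

Next thing to look for is the top itself. As for its location, the transition state lies at 62% of the stretch of the path in which the bonds change, and judged by how far the bond changes have come, the transition state is central. How is C7 shared there? The calculation finds that at the transition state, C7-C9 is less advanced than C7-C6. For each of the two bonds there is a marker of its own along the path: C7-C6 reaches half of its change at 55% of the stretch of the path in which the bonds change, and C7-C9 reaches half of its change at 63% of that stretch.

The height of the climb is what I need for any comparison with other routes. The path's own level gives a barrier of 56.8 kcal/mol in electronic energy above the minimum at the reactant end of the path at B3LYP-D3(BJ)/def2-SVP in the gas phase. A single-point check on the same geometries gives a barrier of 56.6 kcal/mol in electronic energy above the minimum at the reactant end of the path at ωB97M-V/def2-TZVP//B3LYP-D3(BJ)/def2-SVP in the gas phase.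

Past the top, the point to check is the end of the stretch, with C7 settled on its new carbon and C9 left with N3 as its remaining heavy partner besides C6. What are the energy and the two distances there? In the calculation, 99% into the stretch of the path in which the bonds change, the electronic energy at B3LYP-D3(BJ)/def2-SVP in the gas phase stands at 44.7 kcal/mol above the minimum at the reactant end of the path; C7-C6 is 1.54 Å long (bond order 0.91), C7-C9 is 2.21 Å long (0.09).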